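The forecaster could see the structures, the bonds that change, the level and the medium. It could see no number of the calculation. I start from the same place and read the drawing: `Fc1cccc(/[CH:1]=[CH:3]\[CH2:5][O:9][C:6]#[N:4])c1>>Fc1cccc([C@@H:1]([N:4]=[C:6]=[O:9])[CH:3]=[CH2:5])c1`.

As drawn, from left to right, this step is a [3,3]-sigmatropic rearrangement of an allylic cyanate or thiocyanate to an isocyanate or isothiocyanate.

I walk along the left side atom by atom. C1 carries the fluorinated benzene ring and has a double bond to C3. C3 is joined to C5, a methylene carbon. C5 is joined to O9. O9 is joined to C6, and C6 has a triple bond to N4. That chain holds six atoms, from C1 out to N4.

Now the right side. N4 sits on C1, and the new bond N4-C1 joins the two ends of the chain. O9-C5 breaks. C3-C5 rises to a double bond. C1-C3 drops to a single bond. C6-O9 rises to a double bond. N4-C6 is triple on the left and double on the right. C1 holds four single bonds on the right. The fluorine stays where it is on the ring.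

That is the drawing. What would someone make of it with no numbers?

The forecaster reasoned that no charges would be created in this step, and that this should ease the barrier. The forecaster thought that the ring on C1 would lose its conjugation with the C1-C3 double bond as C1 turned tetrahedral. It reasoned that this loss should add to the barrier. The forecaster expected a strong driving force from the forming isocyanate. That force should pull the transition state toward the reactant side, so the forecaster concluded that the saddle point would be early. The forecaster expected the bond forming at C1 to be the longer of the two at the transition state. It reasoned that nitrogen would reach the benzylic carbon late. The forecaster pictured the weak carbon-oxygen bond to C5 as already extended. The forecaster concluded with one value for each of the two lengths and one for the barrier.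

I make no guess of my own. I go through the calculation item by item.

I begin with the saddle point itself. The calculation locates one with a single imaginary frequency of 256i cm-1. The path has a single stage.

Next I take the carbon-oxygen bond that breaks. The optimised reactant has O9-C5 measuring 1.46 Å at the reactant end of the path, and the saddle point has O9-C5 measuring 2.05 Å at the transition state. The forecast of 2.00 Å for O9-C5 is 0.05 Å shorter than the calculated value and counts as a hit.

Now the new bond at the other end of the chain. The product end has N4-C1 measuring 1.44 Å at the product end of the path, against N4-C1 measuring 2.54 Å at the transition state. The forecast of 2.20 Å for N4-C1 is 0.34 Å shorter than the calculated value.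

Lengths done. I want bond orders next. Bond orders are Wiberg bond orders in the IAO basis and charges are IAO charges, at B3LYP-D3(BJ)/def2-SVP. The saddle point carries a bond order of 0.33 for O9-C5 at the transition state and a bond order of 0.14 for N4-C1. I commit to these two bonds and ask how far each has come. O9-C5 has made 62% of its change in bond order, and N4-C1 has made 14% of its change in bond order. On average the two forming and breaking bonds stand at 38% of their change in bond order. The blind forecast that the transition state would be early holds: the saddle point is early.

I stay with the sequence. Along the path N4-C1 lags behind O9-C5. The motion at the saddle point comes next. O9-C5 makes up 66% of the stretching of the two forming and breaking bonds in the imaginary mode, and N4-C1 makes up 34% of the stretching of the two forming and breaking bonds in the imaginary mode.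

The remaining bonds of the chain come now. The allyl part carries a bond order of 1.42 for C5-C3 at the transition state and a bond order of 1.51 for C3-C1. The cyano end carries a bond order of 1.51 for C6-O9 and a bond order of 2.40 for N4-C6.

Only the energies are left. The level is ωB97M-V/def2-TZVP//B3LYP-D3(BJ)/def2-SVP in the gas phase, the energies are given in free energy (harmonic, 1 M) and a barrier is counted from the minimum at the reactant end of the path, unless something else is named. The whole step comes to a -26.6 kcal/mol reaction energy at ωB97M-V/def2-TZVP//B3LYP-D3(BJ)/def2-SVP in the gas phase, in free energy (harmonic, 1 M), between the minima at the two ends of the path. On the way there the reactant faces a barrier of 19.1 kcal/mol at ωB97M-V/def2-TZVP//B3LYP-D3(BJ)/def2-SVP in the gas phase, in free energy (harmonic, 1 M), above the minimum at the reactant end of the path. The blind forecast of 22.0 kcal/mol for the barrier in free energy (harmonic, 1 M) above the minimum at the reactant end of the path at ωB97M-V/def2-TZVP//B3LYP-D3(BJ)/def2-SVP in the gas phase lies 2.9 kcal/mol over the calculated value.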